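The methylthio member: `C=C/[CH:1]=[N+:5](\C)[CH2-:7].CS[C:2]#[CH:9]>>C=C[C@@H:1]1[N:5](C)[CH2:7][CH:9]=[C:2]1SC`. The methoxymethyl member: `C=C/[CH:1]=[N+:5](\C)[CH2-:7].COC[C:2]#[CH:9]>>C=C[C@H:1]1[N:5](C)[CH2:7][CH:9]=[C:2]1COC`. The pair shown is made of two reactions of a single class: from left to right as drawn, a 1,3-dipolar cycloaddition of an azomethine ylide to an alkyne each time.

Both reactions start from the same azomethine ylide: a chain in which C1 carries a vinyl group and is double-bonded to N5, N5 carries a methyl group and the positive charge, and C7, a methylene end on N5, carries the negative charge. Its partner in each case is a terminal alkyne, with C2 triple-bonded to C9 and a hydrogen on C9. On the right-hand side stands one neutral molecule, a five-membered ring running C1, N5, C7, C9, C2. Two bonds form, the same two in both members: C1-C2 and C7-C9. No bond breaks as drawn. C1-N5 drops to a single bond, and C2-C9, triple on the left, is a double bond in the ring. The one thing I change from member to member is the group on C2. In the methylthio member a sulfur atom is bonded straight to C2 and carries a methyl group. In the methoxymethyl member C2 holds a methylene carbon, and an oxygen bearing a methyl group is bonded to that carbon. On both sides of each reaction the group sits on C2, an atom whose bonds change.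

Structures are not part of the comparison: reactants and products are those optimised at B3LYP-D3(BJ)/def2-SVP for both levels; what is compared throughout is the electronic reaction energy in the gas phase; reaction energies are ranked with their signs, the more negative being the lower, and not ranked at 1.0 kcal/mol or less apart; right-hand side less left-hand side, taken between the separate, relaxed molecules of the two sides: that is either member's reaction energy. At M06-2X/def2-TZVP the reaction energy of the methylthio member is -79.4 kcal/mol and that of the methoxymethyl member -78.1 kcal/mol; the two differ by 1.3 kcal/mol, with the methylthio member the lower. The methylthio member has a reaction energy of -85.9 kcal/mol at ωB97M-V/def2-TZVP, the methoxymethyl member one of -84.7 kcal/mol; the two differ by 1.2 kcal/mol, with the methylthio member the lower. The methoxymethyl member's reaction energy less the methylthio member's equals the energy of an exchange on paper, in which the methoxymethyl member's reaction runs forwards and the methylthio member's backwards. From M06-2X/def2-TZVP to ωB97M-V/def2-TZVP, -6.5 kcal/mol is the shift of the methylthio member's reaction energy and -6.6 kcal/mol that of the methoxymethyl member's; the difference reads +1.3 kcal/mol at M06-2X/def2-TZVP and +1.2 kcal/mol at ωB97M-V/def2-TZVP and so changes by 0.1 kcal/mol. For 545 pairs from 374 reactions of the class, a pair's difference changes by a median of 0.3 kcal/mol, against 5.4 kcal/mol for a reaction energy alone, both as sizes; in eight pairs out of ten the change is 0.9 kcal/mol or less; ranking is possible at M06-2X/def2-TZVP for 467 pairs: at ωB97M-V/def2-TZVP the ranking comes out the same in 461, opposite in none, too close to call in 6; this pair was itself counted. If a further pair from the class is to be judged, carry the difference at M06-2X/def2-TZVP over unchanged; eight times out of ten the difference at ωB97M-V/def2-TZVP lies within 0.9 kcal/mol of that; the ranking is kept in 461 of 467 ranked pairs; the 0.3 kcal/mol of a difference compares with 5.4 kcal/mol for a reaction energy on its own: at least double; what is measured is the change of level, not the error of either level. Carried over unchanged, this pair's difference would be off by 0.1 kcal/mol, within the 0.9 kcal/mol allowed; the methylthio member stays the lower member, at M06-2X/def2-TZVP and at ωB97M-V/def2-TZVP.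

How often such an estimate holds was counted on some computed cases of the class; for further cases it may hold less often.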